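Bonds to keep track of in `Clc1ccccc1[C:9]1(c2ccccc2Cl)[N:2]=[N:4][CH2:6][S:5]1>>Clc1ccccc1[C-:9](c1ccccc1Cl)[S+:5]=[CH2:6].[N:2]#[N:4]`: C6-N4 and N2-C9 are the two that break, and no bond forms between atoms that start apart.

As drawn, from left to right, this step is a loss of dinitrogen from a 2,5-dihydro-1,3,4-thiadiazole to a reactive thiocarbonyl ylide, which goes on to a thiirane in the Barton-Kellogg olefination.

The left-hand molecule, `Clc1ccccc1[C:9]1(c2ccccc2Cl)[N:2]=[N:4][CH2:6][S:5]1`, is a neutral five-membered ring holding one sulfur, two nitrogens and two carbons. Its atoms run C9, N2, N4, C6, S5 and back to C9, and the double bond between N2 and N4 is the one multiple bond of that ring. C9 has no hydrogen: besides N2 and S5 it carries two chlorophenyl groups, alike as drawn, each with its chlorine on the aromatic carbon next to the one bonded to C9. C6 is a methylene carbon with two hydrogens, and its other neighbours are N4 and S5. S5 has only C9 and C6 as neighbours and bears no formal charge.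

The right-hand side has two separate molecules. One, `[N:2]#[N:4]`, is dinitrogen, made of N2 and N4 alone, and N4-N2 rises to a triple bond. The other, `[CH2:6]=[S+:5][C-:9](c1ccccc1Cl)c1ccccc1Cl`, is an open chain holding all the remaining atoms. Here C6-S5 rises to a double bond, with the two hydrogens still on C6. S5 bears a formal positive charge and C9 a formal negative charge, on neighbouring atoms, and the chain is neutral overall. C9 has three neighbours in this molecule: S5 and the two chlorophenyl groups.

Electronic energies in the gas phase are used throughout; both levels are run on one set of geometries, from B3LYP-D3(BJ)/def2-SVP; a reaction energy is the difference between the separate, relaxed molecules of the two sides. From M06-2X/def2-TZVP to ωB97M-V/def2-TZVP this step's reaction energy goes from -7.7 kcal/mol to -3.8 kcal/mol; the shift is +3.9 kcal/mol. Within the class, over 31 counted steps, the median shift is +3.5 kcal/mol, with eight of ten between +2.2 kcal/mol and +4.1 kcal/mol; this step, one of those counted, lies inside that span. With a further step of this class in hand, add 3.5 kcal/mol to the value at M06-2X/def2-TZVP, and the result estimates its reaction energy at ωB97M-V/def2-TZVP, give or take 1.3 kcal/mol (how far the span above reaches from its median); what the margin covers is the shift's spread among the counted steps, not the error of either level. For this step the rule yields -7.7 kcal/mol plus 3.5 kcal/mol, that is -4.2 kcal/mol; the calculation at ωB97M-V/def2-TZVP has -3.8 kcal/mol; 0.4 kcal/mol apart, inside the margin.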